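Look first at what sits on the atoms that are going to react. Here is the first partner, `O=[C:1]=[C:5](F)F`. C1 carries the oxygen and is double-bonded to C5, and C5 carries two fluorines. Here is the second partner, `Cl[C:2]#[CH:3]`. C2 carries a chlorine, C3 carries a hydrogen, and a triple bond joins them. What can you do with these two? You can join both ends of one to both ends of the other, and a ring of four atoms closes. The alkyne can line up in two ways, and that gives you a fork.

Take the first way, drawn as `O=[C:1]=[C:5](F)F.Cl[C:2]#[CH:3]>>O=[C:1]1[C:5](F)(F)[CH:3]=[C:2]1Cl`. Here C5-C3 forms and C1-C2 forms. The carbon with the chlorine bonds to the carbonyl carbon, and the product is `O=C1C(Cl)=CC1(F)F`. We call this the substituted carbon to carbonyl carbon path. Now the second way, drawn as `O=[C:1]=[C:5](F)F.Cl[C:2]#[CH:3]>>O=[C:1]1[C:5](F)(F)[C:2](Cl)=[CH:3]1`. Here C5-C2 forms and C1-C3 forms. The unsubstituted carbon joins the carbonyl carbon, the chlorine ends up beside the carbon with the two fluorines, and the product is `O=[C:1]1[CH:3]=[C:2](Cl)[C:5]1(F)F`. We call this the unsubstituted carbon to carbonyl carbon path. On each path C5-C1 drops to a single bond and C2-C3 drops to a double bond.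

Which way would you bet on from the drawing alone? The forecaster reasoned that C1 would be the electrophilic centre and that the alkyne would be the nucleophile. It reasoned that the alkyne would be most nucleophilic at C3. The forecaster thought that positive charge would build up on the alkyne fragment as the bond to C1 formed, and that the chlorine lone pair on C2 could feed that charge. On the other path the charge would have to sit on the bare C3 with nothing to stabilise it. The forecaster expected that the unsubstituted carbon to carbonyl carbon path would have the lower barrier. It judged that the gap would be moderate since the help from one chlorine lone pair should be real but not large.

Barriers are counted from the separated molecules; unless something else is named they are given in electronic energy, in the gas phase, at ωB97M-V/def2-TZVP//B3LYP-D3(BJ)/def2-SVP. The blind forecast that the unsubstituted carbon to carbonyl carbon path would have the lower barrier holds: the barrier in electronic energy above the separated molecules at ωB97M-V/def2-TZVP//B3LYP-D3(BJ)/def2-SVP in the gas phase on the substituted carbon to carbonyl carbon path, 12.6 kcal/mol, is higher than that on the unsubstituted carbon to carbonyl carbon path, 10.9 kcal/mol. On the size of the gap, the blind forecast of 4.0 kcal/mol for the gap by which the unsubstituted carbon to carbonyl carbon path would lie below the other, both barriers taken in electronic energy above the separated molecules at ωB97M-V/def2-TZVP//B3LYP-D3(BJ)/def2-SVP in the gas phase, came out 2.3 kcal/mol too large. The unsubstituted carbon to carbonyl carbon path is favoured over the substituted carbon to carbonyl carbon path, of the paths computed. In the calculation, the barrier in electronic energy above the separated molecules at ωB97M-V/def2-TZVP//B3LYP-D3(BJ)/def2-SVP in the gas phase of the unsubstituted carbon to carbonyl carbon path lies 1.7 kcal/mol below that of the substituted carbon to carbonyl carbon path.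

Now to the transition states. Follow the substituted carbon to carbonyl carbon path to its saddle point. The optimised structure there has 2.76 Å for C5-C3 and 1.97 Å for C1-C2 at the transition state of the substituted carbon to carbonyl carbon path. By bond order is meant the Wiberg bond order in the IAO basis, at B3LYP-D3(BJ)/def2-SVP. How far have the forming bonds come there? The two forming bonds have made 22% of their change in bond order on average at the transition state of the substituted carbon to carbonyl carbon path, and C1-C2 is further along than C5-C3 at the transition state of the substituted carbon to carbonyl carbon path.

Now follow the unsubstituted carbon to carbonyl carbon path in the same way. Its saddle point has 2.90 Å for C5-C2 and 1.96 Å for C1-C3 at the transition state of the unsubstituted carbon to carbonyl carbon path. And how far have the bonds come here? The two forming bonds have made 21% of their change in bond order on average, and at the transition state of the unsubstituted carbon to carbonyl carbon path, C1-C3 is further along than C5-C2.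

Now put the two side by side, one question at a time. Where does each transition state stand along its path? The transition state is early in both paths. What about the progress of the bonds? The mean share of their change in bond order that the two forming bonds have made at the transition state of the substituted carbon to carbonyl carbon path, 22%, and that at the transition state of the unsubstituted carbon to carbonyl carbon path, 21%, are about the same. And the balance between the two forming bonds? The synchronicity at the transition state of the substituted carbon to carbonyl carbon path, 0.48, is larger than that at the transition state of the unsubstituted carbon to carbonyl carbon path, 0.38. What do the two products give you? The reaction energy in electronic energy between the separate, relaxed molecules of the two sides at ωB97M-V/def2-TZVP//B3LYP-D3(BJ)/def2-SVP in the gas phase on the substituted carbon to carbonyl carbon path, -77.8 kcal/mol, and that on the unsubstituted carbon to carbonyl carbon path, -78.0 kcal/mol, are about the same. Finally, the barrier in electronic energy above the separated molecules at B3LYP-D3(BJ)/def2-SVP in the gas phase on the unsubstituted carbon to carbonyl carbon path, 5.3 kcal/mol, is lower than that on the substituted carbon to carbonyl carbon path, 7.9 kcal/mol.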